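Notes on `C[n:1]1[n:6][n:7][c:4](-c2ccccc2-c2cc(F)cc(F)c2)[n:8]1>>C[N-:1][N+:8]#[C:4]c1ccccc1-c1cc(F)cc(F)c1.[N:6]#[N:7]`, starting with what is drawn on the reacting atoms. N1 carries the methyl group. C4 carries the aryl group: a phenyl ring, and on the ring carbon next to its point of attachment a second phenyl ring with two fluorines, each meta to the link between the two rings. N6, N7 and N8 carry no substituent at all. As drawn, from left to right, this step is a loss of dinitrogen from a 2,5-disubstituted tetrazole to a nitrile imine.

Now walk round the ring of `C[n:1]1[n:6][n:7][c:4](-c2ccccc2-c2cc(F)cc(F)c2)[n:8]1`. N1 is bonded to N6 and N8, N6 is bonded to N7, N7 is bonded to C4, and C4 closes back to N8. This gives a five-membered ring of four nitrogens and one carbon.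

Two bonds break in this step: C4-N7 and N1-N6. Cutting these two splits the ring into two pieces, and no bond forms between atoms that were apart in the tetrazole. N6 and N7 stay joined and leave as `[N:6]#[N:7]`, drawn with a triple bond, which is N6-N7 in the product. The other fragment is `C[N-:1][N+:8]#[C:4]c1ccccc1-c1cc(F)cc(F)c1`, an open chain running from the methyl group through N1, N8 and C4 to the aryl group. Of the five ring atoms, three end up in this chain and two in the dinitrogen.

Next, the neighbours, atom by atom. N1 starts with three, the methyl carbon, N6 and N8, and ends with two, the methyl carbon and N8. C4 also starts with three, N7, N8 and the aryl carbon, and ends with two, N8 and the aryl carbon. N8 keeps the same two neighbours, N1 and C4, throughout. N6 and N7 each start with two neighbours and end with one, each other.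

In the product, C4-N8 is drawn as a triple bond. The formal charges are drawn there too: minus on N1 and plus on N8. The tetrazole as drawn carries no formal charges. As drawn, nothing changes at the methyl group, in the two phenyl rings or at the two fluorines.

Energies are electronic, at B3LYP-D3(BJ)/def2-SVP in the gas phase, counted from the minimum at the reactant end of the path; how far a bond has come means the share made of its change in Wiberg bond order between the path's two ends. 42.1 kcal/mol is the barrier, +21.0 kcal/mol the reaction energy. At the saddle point C4-N7 measures 1.80 Å (bond order 0.53) and N1-N6 measures 2.14 Å (bond order 0.34). The 215 steps of its class, computed alike, have a median of 68% for how far the two breaking bonds have come at the saddle point, and eight of ten lie between 67% and 70%; here it is 68% on the mean: this step lies at that median. Up to a reaction energy of +18.9 kcal/mol, their median, these steps make up the less uphill half, with saddle points at a median of 68%; the other half at 68%: within a point of each other: in this class the two halves do not part; this step is of the more uphill half. Three classes, computed alike and ordered by their median reaction energies, each with that median and, behind it, the median of how far the bonds have come at its saddle points: 78 steps of the kind a Diels-Alder reaction with an alkyne as the dienophile: -54.9 kcal/mol, 29%; 91 steps of the kind a [4+2] cycloaddition of an alpha-oxoketene with a carbonyl compound to a 1,3-dioxin-4-one: -23.1 kcal/mol, 24%; this step's own class, 215 steps: +18.9 kcal/mol, 68%. A next step of this step's class has 2 points to allow for around the class's median: eight of ten or more of its steps keep within that.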